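The bonds to be made and broken in `CCCC(C)(C)[S@H+:6][SiH2-:5]>>CCCC(C)(C)[S:6][SiH3:5]` are Si5-H6, which forms, and S6-H6, which breaks. As drawn, from left to right, this step is a shift of a hydrogen from sulfur to silicon in the Lewis adduct of a silylene with a single thiol molecule, the second half of the insertion into the S-H bond, computed in the gas phase. The left side of the arrow is one molecule, overall neutral, with a formal positive charge on S6 and a formal negative charge on Si5. These two atoms are direct neighbours, and the hydrogen H6 stands on the positive one. Si5 bears two further hydrogens and, as its formal charge shows in the drawing, a lone pair. S6 also bears a tertiary alkyl group, whose attached carbon carries two methyl groups and a propyl chain. The right side of the arrow is again one molecule, now with no formal charge on any atom. There the former H6 stands on Si5, a silicon with three hydrogens, and S6 carries none. The silicon has four bonds and the sulfur two, the count of a neutral atom of each element. Energies, geometries and harmonic frequencies alike come from B3LYP-D3(BJ)/def2-SVP, gas phase; in this class one molecule becomes another; a reaction energy here is the product side's energy less the reactant side's, taken between the reactant and the product, each at its lowest located minimum. The correction of this step is +0.7 kcal/mol: its reaction energy is -41.0 kcal/mol in electronic energy and -40.3 kcal/mol with zero-point energy. The correction is a change in zero-point energy, the energy that every vibration keeps even at absolute zero: as many molecules leave as entered, and what changes is how stiff the vibrations are. Across all classes, over 17,607 computed steps in which one molecule becomes another (none larger than 26 non-hydrogen atoms), 0.0 kcal/mol is the median correction, and from -0.9 kcal/mol to +1.9 kcal/mol lie four in five; for any such step of a class not counted here the rule by the count of molecules lets the electronic reaction energy stand as the estimate; margin 1.9 kcal/mol. Narrowed to this class (141 counted steps) the median correction is +0.8 kcal/mol and four in five fall between +0.7 kcal/mol and +1.0 kcal/mol; this step's own correction lies at the lower end of that range. For a further step of the class: add 0.8 kcal/mol to its electronic reaction energy to obtain the one with zero-point energy; margin 0.2 kcal/mol (how far that range reaches from its median: at least four in five of the counted steps stay within that margin); such a margin covers the correction alone and says nothing of how accurate either reaction energy is. Worked on this step, the rule by the count of molecules keeps -41.0 kcal/mol; the calculation has -40.3 kcal/mol; the two lie 0.7 kcal/mol apart, inside the count's margin of 1.9 kcal/mol. With the class's median instead, -41.0 kcal/mol plus 0.8 kcal/mol makes -40.2 kcal/mol, 0.1 kcal/mol away from the computed -40.3 kcal/mol, inside the class's margin of 0.2 kcal/mol; here the class's rule comes nearer.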